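Put the two partners side by side, `C[CH:1]=[N+:2]=[N-:7]` and `CC[C:4]#[CH:5]`, and the groups can be read straight off. In the diazo compound the carbon C1 carries a methyl group and a hydrogen, N2 stands in the middle of the chain, and N7 is the bare end. In the alkyne the triple bond runs between C4 and C5. C4 carries the ethyl group, and C5 carries a hydrogen. Each partner brings one substituted carbon to the reaction, and each end of the diazo chain can meet either alkyne carbon.

That gives a fork, with two ways of laying the chain across the triple bond. One is drawn as `C[CH:1]=[N+:2]=[N-:7].CC[C:4]#[CH:5]>>CC[C:4]1=[CH:5][C@H:1](C)[N:2]=[N:7]1`, where C1-C5 forms and N7-C4 forms. The ring that closes is `CC[C:4]1=[CH:5][C@H:1](C)[N:2]=[N:7]1`, a ring of five atoms with the ethyl-bearing carbon C4 bonded to N7 and the methyl-bearing carbon C1 bonded to C5. The other is drawn as `C[CH:1]=[N+:2]=[N-:7].CC[C:4]#[CH:5]>>CC[C:4]1=[CH:5][N:7]=[N:2][C@H:1]1C`, where C1-C4 forms and N7-C5 forms. This closes `CC[C:4]1=[CH:5][N:7]=[N:2][C@H:1]1C`, again a ring of five atoms, but now C1 and C4 are ring neighbours and the methyl and ethyl groups stand on adjacent atoms. In both rings C1-N2 drops to a single bond, C4-C5 drops from a triple to a double bond, and C1 ends up as the one saturated ring carbon. The names go by where the substituted alkyne carbon lands: the substituted carbon at nitrogen path and the substituted carbon at carbon path.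

What should a chemist guess from these drawings alone? The forecaster reasoned that C1 would be the electron-rich end of the diazo chain. It thought that the alkyne was close to electron-neutral and that C5 would be the exposed, accepting site. The forecaster argued that joining C1 to C5 would give the better orbital match, with the poorer nitrogen end left to C4. The groups should matter too. The forecaster pictured the methyl and ethyl groups pushed toward each other on the path that joins C1 to C4, and it expected those groups to stay apart on the path that joins C1 to C5. The forecaster reasoned that both effects would point to the same path. The forecaster expected that the substituted carbon at nitrogen path would have the lower barrier, and it guessed a figure for the gap.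

Unless something else is named, an energy here is an electronic energy at ωB97M-V/def2-TZVP on geometries from B3LYP-D3(BJ)/def2-SVP in the gas phase and a barrier is counted from the separated molecules. The blind forecast that the substituted carbon at nitrogen path would have the lower barrier holds: the barrier in electronic energy above the separated molecules at ωB97M-V/def2-TZVP//B3LYP-D3(BJ)/def2-SVP in the gas phase on the substituted carbon at nitrogen path, 14.8 kcal/mol, is lower than that on the substituted carbon at carbon path, 16.0 kcal/mol. As for the size of the gap, the blind forecast of 2.5 kcal/mol for the gap by which the substituted carbon at nitrogen path would lie below the other, both barriers taken in electronic energy above the separated molecules at ωB97M-V/def2-TZVP//B3LYP-D3(BJ)/def2-SVP in the gas phase, came out 1.3 kcal/mol too large, which counts as a hit.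

Now to the saddle points, where the two forming bonds can be followed. At each of them the reacting atoms form a ring of five atoms. By bond order is meant the Wiberg bond order in the IAO basis, by charge the IAO charge, at B3LYP-D3(BJ)/def2-SVP. For the ring that puts the ethyl-bearing carbon on nitrogen, C1-C5 has covered 29% of the way to its product bond order at the transition state of the substituted carbon at nitrogen path, and N7-C4 has covered 21% of the way to its product bond order. For the ring that puts the methyl and ethyl carbons side by side, C1-C4 has covered 29% of the way to its product bond order at the transition state of the substituted carbon at carbon path, and N7-C5 has covered 23% of the way to its product bond order. The transition state is early in both paths.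

Back to the two barriers. The substituted carbon at nitrogen path is favoured over the substituted carbon at carbon path, of the paths computed. Set on one scale, the barrier in electronic energy above the separated molecules at ωB97M-V/def2-TZVP//B3LYP-D3(BJ)/def2-SVP in the gas phase of the substituted carbon at carbon path lies 1.2 kcal/mol above that of the substituted carbon at nitrogen path.

Turning to the methyl-bearing carbon at the two saddle points, the charge on C1 at the transition state of the substituted carbon at nitrogen path, -0.12 e, and that at the transition state of the substituted carbon at carbon path, -0.13 e, are about the same.

The two rings themselves come next. The reaction energy in electronic energy between the separate, relaxed molecules of the two sides at ωB97M-V/def2-TZVP//B3LYP-D3(BJ)/def2-SVP in the gas phase on the substituted carbon at nitrogen path, -59.4 kcal/mol, is lower than that on the substituted carbon at carbon path, -58.3 kcal/mol.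

The same pair of barriers can also be read from the method that supplied the geometries, and there the barrier in electronic energy above the separated molecules at B3LYP-D3(BJ)/def2-SVP in the gas phase on the substituted carbon at nitrogen path, 11.6 kcal/mol, is lower than that on the substituted carbon at carbon path, 12.9 kcal/mol.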